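`[CH2:2]1[CH2:8][CH:3]([OH:1])[CH2:5][CH2:4][N:6]1[CH:7]1CCN(S(=O)(=O)c2c(cc(cc2C)C)C)CC1`

A hydroxyl group sits on C3, and a sulfonylated piperidine ring hangs from N6 through C7; these are the groups we keep in view as we draw the molecule.

`[CH2:2]1[CH2:8][CH:3]([OH:1])[CH2:5][CH2:4][N:6]1[CH:7]1CCN(S(=O)(=O)c2c(cc(cc2C)C)C)CC1`

We read the moving part as the ring C4-C5-C3-C8-C2-N6, with N6 bonded back to C4. No bond forms or breaks: this is a piperidine ring moving out of its chair. The chair is the one in which O1 on C3 is axial and C7 on N6 is equatorial. Coordinates and energies rest on a neural network potential named OrbMol v2. The path starts from this chair, which need not be the lower one. The two minima are a chair and a twist-boat.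

The forecaster began from the ordinary cost of taking a tertiary piperidine from its chair to a twist-boat, then adjusted that baseline for the groups present. The hydroxyl on C3 was judged axial, with gauche contacts to C2 and C4 across the ring, and releasing part of that strain was taken to trim both the crest and the end state a little. The sulfonylated piperidine unit on N6 was thought to stay roughly pseudo-equatorial and to add only a little through eclipsing and crowding, while some flattening at nitrogen was expected to ease torsion at the crest. The key feature, in the forecaster's view, was that C3 and N6 face each other across the ring, letting O1 swing over as the ring turned boat-like and point its hydrogen at the nitrogen lone pair. That strained transannular hydrogen bond was expected to stabilise the twist-boat in the gas phase, if the lone pair pointed inward, and to help the crest far less, as the contact had not yet formed there. The forecaster therefore settled on a barrier just under the baseline and an end state somewhat below its baseline too.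

Now we put the calculation on the board. Barriers start from the starting form, as gas-phase electronic energy. Along the path we write down a climb of 10.9 kcal/mol to the saddle point. The path began from a single starting conformer. The guess for the barrier, 9.6 kcal/mol, lay 1.3 kcal/mol too low. The step ends 5.2 kcal/mol above its start, and beside it we note 5.7 kcal/mol for the reverse step. For end minus start the guess came to 4.0 kcal/mol, 1.2 kcal/mol too low. The potential approximates ωB97M-V with def2-TZVPD.

Two geometric readings come next, one at N6, which carries C2, C4 and C7, and one for the ring as a whole. The total of the bond angles around N6 is about 340° in the chair, 337° at the saddle point and about 340° in the twist-boat. The ring's puckering amplitude is 0.57 Å in the chair, 0.60 Å in the transition state and 0.79 Å in the twist-boat. The step stops short of the opposite chair, which was left out.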